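`Cl[C:7]([CH:2]=[CH2:3])=[CH2:4].COC(=O)[C:1](Cl)=[CH2:8]`

At the saddle point the reacting atoms C1, C4, C7, C2, C3 and C8 form a ring of six atoms, and every bond that changes lies in that ring. The diene `Cl[C:7]([CH:2]=[CH2:3])=[CH2:4]` carries a chlorine atom on C7, between the methylene end C4 and the vinyl carbon C2. The alkene `COC(=O)[C:1](Cl)=[CH2:8]` carries both a chlorine atom and the methyl ester group on C1, while C8 is a plain methylene end. Reading the structures forward, C3-C8 forms and C4-C1 forms, which closes the carbocycle of `COC(=O)[C@:1]1(Cl)[CH2:4][C:7](Cl)=[CH:2][CH2:3][CH2:8]1`. Within the diene, C3-C2 drops to a single bond, C7-C4 drops to a single bond, and C2-C7 rises to a double bond. In the alkene, C8-C1 drops to a single bond. C1 ends as a quaternary stereocentre next to C4, and the chlorine on C7 stays on the new double bond. The diene reacts in its s-cis form, and the saddle point is the exo one.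

How high is the barrier, how does the product compare in energy with the two reactants, and how do both numbers depend on the level chosen for the energy? All structures, the saddle point and the minima on both sides, were optimised once; every other level is a single point on them. As a convention, the level is B3LYP-D3(BJ)/def2-SVP in the gas phase and the energies are given in electronic energy, unless something else is named; a barrier is counted from the separated molecules.

The optimisation itself yields a barrier of 11.5 kcal/mol in electronic energy above the separated molecules at B3LYP-D3(BJ)/def2-SVP in the gas phase. Ring closure comes with a reaction energy of -49.6 kcal/mol in electronic energy between the separate, relaxed molecules of the two sides at B3LYP-D3(BJ)/def2-SVP in the gas phase.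

The next level in line gives a barrier of 21.4 kcal/mol in electronic energy above the separated molecules at B3LYP/6-31G(d)//B3LYP-D3(BJ)/def2-SVP in the gas phase. Against the geometry's own level, in electronic energy in the gas phase, the change from B3LYP-D3(BJ)/def2-SVP to B3LYP/6-31G(d)//B3LYP-D3(BJ)/def2-SVP raises the barrier, counted from the separated molecules, by 10.0 kcal/mol. For the product side the calculation finds a reaction energy of -40.4 kcal/mol in electronic energy between the separate, relaxed molecules of the two sides at B3LYP/6-31G(d)//B3LYP-D3(BJ)/def2-SVP in the gas phase.

The remaining level returns a barrier of 9.8 kcal/mol in electronic energy above the separated molecules at PBE0-D3(BJ)/def2-SVP//B3LYP-D3(BJ)/def2-SVP in the gas phase, along with a reaction energy of -59.3 kcal/mol in electronic energy between the separate, relaxed molecules of the two sides at PBE0-D3(BJ)/def2-SVP//B3LYP-D3(BJ)/def2-SVP in the gas phase. Here, in electronic energy in the gas phase, the change from B3LYP-D3(BJ)/def2-SVP to PBE0-D3(BJ)/def2-SVP//B3LYP-D3(BJ)/def2-SVP lowers the barrier, counted from the separated molecules, by 1.7 kcal/mol.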